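`CC(=O)Oc1c[c:10]([O:11][CH2:6][CH:7]=[CH2:3])[cH:4][cH:8][cH:1]1>>CC(=O)OC1=C[C:10](=[O:11])[C@H:4]([CH2:3][CH:7]=[CH2:6])[CH:8]=[CH:1]1`

`CSc1c[c:10]([O:11][CH2:6][CH:7]=[CH2:3])[cH:4][cH:8][cH:1]1>>CSC1=C[C:10](=[O:11])[C@H:4]([CH2:3][CH:7]=[CH2:6])[CH:8]=[CH:1]1`

One class holds both reactions shown: taken from left to right as drawn, either one is a Claisen-type [3,3]-sigmatropic rearrangement of an allyl vinyl or allyl aryl ether, sulfide or amine.

The two structures differ at one place: the acetoxy member carries an acetoxy group on its ring where the methylthio member carries a methylthio group. On the left-hand side of each reaction stands a benzene ring with an allyl ether on C10: O11 is bonded to C10 and to C6, C6 is bonded to C7 by a single bond, and C7 is bonded to the end carbon C3 by a double bond. On the right-hand side stands a six-membered ring ketone, with an allyl chain bound to C4 through C3. The new bond is C4-C3, and O11-C6 is lost. C10-O11 rises to a double bond, C6-C7 rises to a double bond, and C7-C3 drops to a single bond. In the ring, C4-C10 and C4-C8 drop to single bonds, and C8-C1 rises to a double bond. On each side, the changed group sits on an unlabelled ring carbon bonded directly to C1, which places the group next to C1. One unlabelled ring carbon lies between that carbon and C10. On the right-hand side, these two unlabelled carbons are joined by a double bond.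

Reactants and products keep their gas-phase structures, and the solvent model is applied to these in a single-point calculation; right-hand side less left-hand side, taken between the reactant and the product, each at its lowest located minimum: that is either member's reaction energy; the level B3LYP-D3(BJ)/def2-SVP and electronic energy are common to the four reaction energies; a difference of 1.0 kcal/mol or less is too close to call; above that, the lower reaction energy is the more negative or less positive one.

The acetoxy member's reaction energy in the gas phase amounts to 8.8 kcal/mol, the methylthio member's to 6.6 kcal/mol; the two differ by 2.2 kcal/mol, with the methylthio member the lower.

Taken in a conductor-like polarizable continuum model of toluene, the reaction energy is 8.2 kcal/mol in the acetoxy member's case and 5.5 kcal/mol in the methylthio member's; the methylthio member's reaction energy is the lower of the two, by 2.7 kcal/mol.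

Subtracting the acetoxy member's reaction energy from the methylthio member's gives the energy of a formal exchange: the methylthio member's reaction forwards, the acetoxy member's backwards.

Between the gas phase and the conductor-like model of toluene the shifts in reaction energy are -0.6 kcal/mol for the acetoxy member, -1.1 kcal/mol for the methylthio member; the difference between the two changes by 0.5 kcal/mol, from -2.2 kcal/mol to -2.7 kcal/mol.

For 1,477 pairs from 1,515 reactions of the class, this change of medium shifts a reaction energy by 0.6 kcal/mol and the difference within a pair by 0.3 kcal/mol, median sizes; in eight pairs out of ten the difference changes by at most 0.6 kcal/mol; for the 1,083 pairs that can be ranked in the gas phase, the ranking in the conductor-like model of toluene is the same in 1,015, reversed in none and too close to call in 68; this pair was itself counted.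

Given a further pair from this class, estimate the difference in the conductor-like model of toluene by the one in the gas phase; eight times out of ten the two lie within 0.6 kcal/mol; of the 1,083 ranked pairs the ranking survives in 1,015; for a single reaction energy the median shift is 0.6 kcal/mol, two times the difference's 0.3 kcal/mol or more; the 0.6 kcal/mol reflects how the differences scatter, not how accurate the continuum model is.

Held against that rule, this pair's difference changes by 0.5 kcal/mol, within the rule's 0.6 kcal/mol; the ranking is the same both times: the methylthio member lies lower in the gas phase and in the conductor-like model of toluene.

How often such an estimate holds was counted on some computed cases of the class; for further cases it may hold less often.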